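`C[N+:5](C)([O-:1])[CH2:9]/[CH:7]=[CH:6]/c1ccc(Br)cc1`

Which bonds have to be made and broken among O1, N5, C9, C7 and C6? Read them off the drawing: `C[N+:5](C)([O-:1])[CH2:9]/[CH:7]=[CH:6]/c1ccc(Br)cc1>>C[N:5](C)[O:1][C@H:6](c1ccc(Br)cc1)[CH:7]=[CH2:9]`. The step drawn here, read from left to right, is a [2,3]-Meisenheimer rearrangement of an allylic amine oxide.

Start on the left, with the reactant. What is it? A molecule that is neutral overall, with two formal charges drawn on neighbouring atoms: N5 is positive and O1 is negative. N5 has four bonds: to two methyl groups, to O1 and to the methylene carbon C9. From C9 the chain continues to C7, and C7 is joined to C6 by a double bond, drawn trans. C6 carries one hydrogen and a para-bromophenyl group, a benzene ring with the bromine opposite the point of attachment. C7 also carries one hydrogen, and C9 carries two.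

Now trace the chain: O1, N5, C9, C7, C6. That is five atoms in a row, and its two ends, O1 and C6, share no bond in the reactant. What happens to them? C6-O1 forms. What gives way at the other side? C9-N5 breaks. And the double bond? C6-C7 drops to a single bond, and C7-C9 rises to a double bond.

On the right stands a molecule with no formal charges. O1 now bridges N5 and C6, and N5 bears its two methyl groups and O1. C6 is a stereocentre, drawn as one enantiomer, bearing O1, hydrogen, the para-bromophenyl group and C7, and C9 is now a terminal methylene carbon.

Both barriers count from the reactant at its lowest located minimum, at B3LYP-D3(BJ)/def2-SVP in the gas phase, with geometries and harmonic frequencies of that level; in this class one molecule passes through the saddle point. Vibrations keep half a quantum each even at absolute zero: the zero-point energy; its change on the way to the saddle point goes into the barrier. In electronic energy 10.3 kcal/mol, with zero-point energy 8.6 kcal/mol: this reaction's correction comes to -1.7 kcal/mol. Over 33 counted reactions of the class: a median of -1.5 kcal/mol, -1.7 kcal/mol to -0.9 kcal/mol for four in five. Taking 1.5 kcal/mol off the electronic barrier of each of these reactions gave the one with zero-point energy to within 0.6 kcal/mol in at least four cases in five: the margin to keep. Here: 8.8 kcal/mol with the median correction, 8.6 kcal/mol by the calculation: 0.2 kcal/mol apart, inside the margin. This step's electronic barrier is better taken from ωB97M-V/def2-TZVP, which on the same geometries gives 22.1 kcal/mol.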